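Notes on one pair. The 3-furyl member: `C=C/[CH:2]=[CH:5]\[CH:6]=[CH:8]/[CH2:9]c1ccoc1>>C=C[CH2:2]/[CH:5]=[CH:6]\[CH:8]=[CH:9]\c1ccoc1`

The acetoxymethyl member: `C=C/[CH:2]=[CH:5]\[CH:6]=[CH:8]/[CH2:9]COC(C)=O>>C=C[CH2:2]/[CH:5]=[CH:6]\[CH:8]=[CH:9]\COC(C)=O`

The two reactions shown share their class: either one, taken from left to right as drawn, is a [1,5]-sigmatropic hydrogen shift.

Same in both: an open chain of seven carbons, with a vinyl end attached at C2 and the run C2, C5, C6, C8, C9 ending at C9. Left-hand side, both members: C9 is a saturated carbon holding H9, a second hydrogen and the varied group, and C2 is a double-bond carbon with one hydrogen. Right-hand side: C2 is a methylene carbon holding the former H9, and C9 is a double-bond carbon with the varied group and one hydrogen. H9-C2 forms and H9-C9 breaks. C9-C8 rises to a double bond and C6-C5 rises to a double bond, while C8-C6 drops to a single bond and C5-C2 drops to a single bond. The one change between the members is the group on C9: the 3-furyl member has the 3-furyl group there, the acetoxymethyl member the acetoxymethyl group. The 3-furyl group is a five-membered ring with one oxygen, bound through a ring carbon. The acetoxymethyl group is bound through a methylene carbon that carries the oxygen of an acetate. On both sides this group sits directly on C9, an atom whose bonds change; C8, C6 and C5 stand between it and C2.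

The same structures, those optimised at B3LYP-D3(BJ)/def2-SVP, are used at both levels; neither the kind of energy nor the medium changes: each number is an electronic reaction energy in the gas phase; lower means further towards the negative; at 1.0 kcal/mol or less apart, two reaction energies are too close to call; one definition serves both members: right-hand side less left-hand side, taken between the reactant and the product, each at its lowest located minimum.

At B3LYP-D3(BJ)/def2-SVP the reaction energy of the 3-furyl member is 0.1 kcal/mol and that of the acetoxymethyl member 7.7 kcal/mol; the 3-furyl member's reaction energy is the lower of the two, by 7.6 kcal/mol.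

The 3-furyl member has a reaction energy of -0.2 kcal/mol at B3LYP-D3(BJ)/def2-TZVP, the acetoxymethyl member one of 6.4 kcal/mol; the two differ by 6.6 kcal/mol, with the 3-furyl member the lower.

The difference, the acetoxymethyl member's reaction energy less the 3-furyl member's, is itself a reaction energy: that of a formal exchange, the acetoxymethyl member's reaction run forwards and the 3-furyl member's run backwards.

Putting B3LYP-D3(BJ)/def2-TZVP in place of B3LYP-D3(BJ)/def2-SVP shifts the 3-furyl member's reaction energy by -0.3 kcal/mol and the acetoxymethyl member's by -1.3 kcal/mol; the difference reads +7.6 kcal/mol at B3LYP-D3(BJ)/def2-SVP and +6.6 kcal/mol at B3LYP-D3(BJ)/def2-TZVP and so changes by 1.0 kcal/mol.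

The count for this class covers 243 pairs built from 139 reactions: one reaction energy shifts by 0.4 kcal/mol and a pair's difference by 0.3 kcal/mol (median sizes); in eight pairs out of ten the difference changes by 0.6 kcal/mol at most; a lower member is named at B3LYP-D3(BJ)/def2-SVP in 143 pairs; at B3LYP-D3(BJ)/def2-TZVP that member stays lower in 124, gives way in none, and the call is too close in 19; the pairs counted for the class include this pair.

For a pair of the class that was not counted, take the difference as it stands at B3LYP-D3(BJ)/def2-SVP and use that value at B3LYP-D3(BJ)/def2-TZVP: eight pairs out of ten stay within 0.6 kcal/mol; the ranking is kept in 124 of 143 ranked pairs; a difference changes by 0.3 kcal/mol in the median, a reaction energy on its own shifts by 0.4 kcal/mol: more, though not twice as much; the accuracy of either level is not what these counts test.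

For this pair the rule is off by 1.0 kcal/mol, a miss outside the 0.6 kcal/mol that covers eight pairs in ten; the ranking is the same both times: the 3-furyl member lies lower at B3LYP-D3(BJ)/def2-SVP and at B3LYP-D3(BJ)/def2-TZVP.

How often such an estimate holds was counted on some computed cases of the class; for further cases it may hold less often.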